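`[H]/N=[C:3](/C)[O:6][CH:9]1O[CH:4]1C`

C3 bears a methyl group and a double bond to a nitrogen that carries one hydrogen, and C4 bears a methyl group and a hydrogen, in the step `[H]/N=[C:3](/C)[O:6][CH:9]1O[CH:4]1C>>[H]/N=[C:3](/C)[CH:4](C)O[CH:9]=[O:6]`. The class of this step gathers steps that start from one molecule, drawn from two public data sets and recomputed at one level, in each of which, as here, a carbon-carbon bond forms, a carbon-carbon bond breaks, a carbon-oxygen bond breaks and a carbon-oxygen single bond becomes a double bond. Membership goes by the changing bonds and by which of them share an atom, not by what else the molecule bears; the largest member has 10 non-hydrogen atoms.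

What is the reactant? In `[H]/N=[C:3](/C)[O:6][CH:9]1O[CH:4]1C` a three-membered ring holds C9, C4 and an unlabelled oxygen. C9 carries one hydrogen and, outside the ring, O6. O6 links C9 to C3 by a single bond to each.

Which bonds change between the labelled atoms? C4-C3 forms, a new bond between the ring carbon with the methyl group and the carbon with the double bond to nitrogen. C9-C4 breaks, and the three-membered ring opens. C3-O6 breaks, and C9-O6 rises to a double bond.

What do the reacting atoms form at the saddle point? They form a ring of four atoms, running from C3 to O6, C9, C4 and back to C3.

What is new in the product? In `[H]/N=[C:3](/C)[CH:4](C)O[CH:9]=[O:6]` C3 bears C4 in place of O6. C4 bears C3, the methyl group, a hydrogen and the former ring oxygen, which joins it to C9. C9 bears a hydrogen and the double bond to O6, a formate ester.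

The two barriers told here count from the minimum at the reactant end of the path; in this class one molecule passes through the saddle point; all at B3LYP-D3(BJ)/def2-SVP, geometries and harmonic frequencies too, as an ideal gas at 298.15 K and 1 atm. The Gibbs free energy of activation is the electronic barrier plus the changes in zero-point energy and thermal enthalpy, plus the entropy term, which is minus the temperature times the change in entropy. This step has an electronic barrier of 72.1 kcal/mol; in free energy it stands at 69.4 kcal/mol: a correction of -2.7 kcal/mol. 101 of this class's steps give a median correction of -2.6 kcal/mol; their middle four fifths span -4.7 kcal/mol to -1.3 kcal/mol; the step told here lies inside that range. The rule to carry over: electronic barrier less 2.6 kcal/mol gives the barrier in free energy, within 2.1 kcal/mol for at least four in five counted steps. On this step the rule predicts 69.5 kcal/mol, the calculation finds 69.4 kcal/mol, 0.1 kcal/mol away, inside the margin.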